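In `COC(=O)[CH-:1][S@@+:7](C)[CH2:5][CH:6]=[CH2:4]>>COC(=O)[C@@H:1]([CH2:4][CH:6]=[CH2:5])[S:7]C`, the carbon C1 of the reactant carries a formal negative charge, one hydrogen and a methyl ester group, and it is bonded directly to the sulfur S7. This sulfur carries a formal positive charge and three carbon neighbours: C1, a methyl group and the methylene carbon C5. Beside C5 stands C6, a carbon with one hydrogen, and C6 is joined by a double bond to C4, a terminal methylene carbon. The two formal charges sit on neighbouring atoms, and the molecule as a whole is neutral. The three carbon groups on S7 differ from one another, and S7 is drawn with a defined configuration. As drawn, from left to right, this step is a [2,3]-sigmatropic rearrangement of an allylic sulfonium or ammonium ylide. The three-carbon chain is attached to sulfur through C5 on the left of the arrow and to C1 through C4 on the right. C4-C1 forms, linking the terminal methylene carbon of the reactant to the carbon that bears the ester group. C5-S7 breaks, releasing the chain from sulfur. C6-C5 rises to a double bond, and C4-C6 drops to a single bond. The sulfur stays bonded to C1 and to its methyl group, and the ester group stays on C1. In the product, both formal charges are gone: C1 now bears hydrogen, the ester group, sulfur and the methylene carbon C4, and it is drawn with a defined configuration, while C5 is the new terminal methylene carbon. Both barriers are electronic energies in the gas phase, counted from the reactant at its lowest located minimum, on geometries from B3LYP-D3(BJ)/def2-SVP. At B3LYP/def2-SVP this step's barrier is 10.6 kcal/mol, at B3LYP-D3(BJ)/def2-SVP 10.1 kcal/mol: a move by -0.5 kcal/mol. In its class, 31 steps computed alike, the same change comes to -0.6 kcal/mol in the median and to between -1.5 kcal/mol and +0.1 kcal/mol in eight of ten: this step lies inside that span. A next step of this class computed alike: its barrier at B3LYP/def2-SVP plus the class's median, give or take 0.9 kcal/mol, is what to expect at B3LYP-D3(BJ)/def2-SVP: it held in eight of ten or more of these steps. For this step too the sum came within the allowance: 10.0 kcal/mol, 0.1 kcal/mol from its barrier at B3LYP-D3(BJ)/def2-SVP; taken as it is, the barrier at B3LYP/def2-SVP misses that at B3LYP-D3(BJ)/def2-SVP by 0.5 kcal/mol; this step is itself among the 31 steps counted.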